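Faced with `[CH2:5]=[O+:8][O-:7].CC(=O)N(C)[C:6](C)=[CH2:9]>>CC(=O)N(C)[C@:6]1(C)[CH2:5][O:8][O:7][CH2:9]1`, the forecaster thought at once of polarity. As drawn, from left to right, this step is a 1,3-dipolar cycloaddition of a carbonyl oxide to an alkene. Partner A is `[CH2:5]=[O+:8][O-:7]`, which bears C5, O7 and O8, and partner B is `[CH2:9]=[C:6](C)N(C)C(C)=O`, which bears C6 and C9. In partner A, C5 is a methylene carbon double-bonded to the central O8, which bears the positive formal charge, and the terminal O7 bears the negative one. In partner B, the terminal methylene carbon C9 is double-bonded to C6, and C6 also bears a methyl group and the nitrogen of an acetamide group that carries a methyl group of its own. Two bonds form, C5-C6 and O7-C9, and C5-O8 and C6-C9 each drops to a single bond. The product is a five-membered ring that holds two adjacent oxygen atoms.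

The forecaster reasoned that bonding at O7 would relieve the weak oxygen-oxygen linkage, although that bond stays in the product, and it mistook O7, in spite of its formal negative charge, for the electrophilic end, which in a carbonyl oxide is the carbon. It likewise mistook C5 for the nucleophilic end, which is really O7. The forecaster assumed that the nitrogen lone pair would push density onto C9 even with part of it drained into the acetyl group. It expected C6 to be left electron-poor and, on its reversed view of the dipole, ready to accept density from C5. From that mistaken view the forecaster concluded that the two polarizations would match, and that the match should make the step fast, though this orientation in fact joins the two nucleophilic ends, O7 and C9. A dipole this reactive and an alkene this electron-rich should give an early transition state. Both new bonds should still be long at that point. The supposed match was expected to be strongest at the contact between O7 and C9, so O7-C9 should be the shorter distance. The methyl and amide groups on C6 should keep C5-C6 clearly longer.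

Energies come first. Energies are given in free energy (harmonic, 1 atm) at ωB97M-V/def2-TZVP//B3LYP-D3(BJ)/def2-SVP in the gas phase, unless something else is named, and a barrier is counted from the complex of the two partners. The calculation finds a barrier in free energy (harmonic, 1 atm) above the complex of the two partners at ωB97M-V/def2-TZVP//B3LYP-D3(BJ)/def2-SVP in the gas phase that comes to 11.7 kcal/mol. The blind forecast of 11.0 kcal/mol for the barrier in free energy (harmonic, 1 atm) above the complex of the two partners at ωB97M-V/def2-TZVP//B3LYP-D3(BJ)/def2-SVP in the gas phase lies 0.7 kcal/mol under the calculated value and counts as a hit. The whole step carries a reaction energy in free energy (harmonic, 1 atm) between the minima at the two ends of the path at ωB97M-V/def2-TZVP//B3LYP-D3(BJ)/def2-SVP in the gas phase that comes to -47.7 kcal/mol. Reaching the saddle point has its price in both molecules: the electronic distortion energy of partner A at B3LYP-D3(BJ)/def2-SVP in the gas phase, 5.3 kcal/mol, and that of partner B, 6.0 kcal/mol, are about the same. Set against that cost is an electronic interaction energy of -16.8 kcal/mol between the two distorted partners at the transition state at B3LYP-D3(BJ)/def2-SVP in the gas phase. The frontier orbitals come next, and the gap from the HOMO of partner B to the LUMO of partner A at B3LYP-D3(BJ)/def2-SVP, 3.6 eV, is smaller than the gap from the HOMO of partner A to the LUMO of partner B at B3LYP-D3(BJ)/def2-SVP, 6.6 eV.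

The geometry of the saddle point is the next question. The optimised structure has a C5-C6 distance of 2.34 Å at the transition state. The forecast of 2.55 Å for C5-C6 is 0.21 Å longer than the calculated value. The other forming bond shows an O7-C9 distance of 2.26 Å. The forecast of 2.05 Å for O7-C9 is 0.21 Å shorter than the calculated value. For scale, the ring closes with a C5-C6 distance of 1.54 Å at the product end of the path and an O7-C9 distance of 1.41 Å.

How far have the bonds come? By bond order is meant the Wiberg bond order in the IAO basis, by charge the IAO charge, at B3LYP-D3(BJ)/def2-SVP. The saddle point carries a bond order of 0.26 for C5-C6 at the transition state and a bond order of 0.26 for O7-C9. The two drawn double bonds show a bond order of 1.39 for C5-O8 and a bond order of 1.57 for C6-C9. Between the two molecules, partner B has given up 0.08 e of charge at the transition state, and partner A has taken up 0.08 e of charge at the transition state. The two forming bonds have made 26% of their change in bond order on average at the transition state, with a synchronicity of 1.00 at the transition state. The path has a single stage. The blind forecast that the transition state would be early holds: this is an early transition state.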